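`Fc1cccc([N+:4]([BH3-:8])=[CH2:3])c1`

Let us begin with what is on the board. N4 carries three groups: an aryl ring with a fluorine meta to N4, a methylene carbon C3 joined to it by a double bond, and a boron B8 with three hydrogens, one of them H8. As drawn, N4 bears the plus charge and B8 bears the minus charge. B8 and C3 are both neighbours of N4, so the hydrogen H8 starts on one neighbour of that nitrogen and has the other as its destination. The step as drawn is `Fc1cccc([N+:4]([BH3-:8])=[CH2:3])c1>>Fc1cccc([N:4]([BH2:8])[CH3:3])c1`.

As drawn, from left to right, this step is a hydride shift from boron to carbon in the Lewis adduct of a borane and an imine. The step starts from the Lewis adduct of the borane and the imine, and the B-N bond stays; the saddle point and the path are computed here for that adduct alone, in the gas phase.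

Now we compare the two sides. On the right C3 holds three hydrogens, the former H8 among them, and B8 keeps two. Both formal charges are gone, while the ring and its fluorine are drawn alike on both sides. H8-C3 forms and B8-H8 breaks. C3-N4 drops to a single bond. So the atoms to watch on the board are H8, B8, C3 and N4, and we take each open matter as the path reaches it.

Two conventions go up in the corner of the board. Here energies are given in electronic energy at B3LYP-D3(BJ)/def2-SVP in the gas phase and a barrier is counted from the minimum at the reactant end of the path, unless something else is named. Also, the bond orders are of Wiberg's kind, in the IAO basis. Along the path the bonds change in one stage.

Where on that stretch does the transition state lie? The transition state is reached at 17% of the stretch of the path in which the bonds change. And how high is that saddle point? The climb comes out as a 26.2 kcal/mol barrier at B3LYP-D3(BJ)/def2-SVP in the gas phase, in electronic energy, above the minimum at the reactant end of the path. Beside it stands a 26.3 kcal/mol barrier at ωB97M-V/def2-TZVP//B3LYP-D3(BJ)/def2-SVP in the gas phase, in electronic energy, above the minimum at the reactant end of the path. How far have the two bonds come at the saddle point, and does that make it early or late? Early or late is judged here by the bond orders: on average the two forming and breaking bonds have come 14% of their way at the transition state (early under 40%, late over 60%), which makes it early; the place on the way, in per cent of the stretch, is a second measure.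

Now we put a finger on H8 and look at its distances to C3 and B8: once 26% of the stretch of the path in which the bonds change lies behind, the electronic energy at B3LYP-D3(BJ)/def2-SVP in the gas phase has come to 25.6 kcal/mol above the minimum at the reactant end of the path; H8-C3 measures 1.86 Å (bond order 0.16), B8-H8 measures 1.28 Å (0.73). Then we look again at the same pair, H8-C3 and B8-H8: once 95% of that stretch lies behind, the energy has come to -4.1 kcal/mol; H8-C3 measures 1.12 Å (bond order 0.89), B8-H8 measures 1.98 Å (0.05).

The path goes on beyond the point at 95% of that stretch: the energy there is still 28.8 kcal/mol above the minimum at the product end of the path. The step as a whole carries a -32.9 kcal/mol reaction energy at B3LYP-D3(BJ)/def2-SVP in the gas phase, in electronic energy, between the minima at the two ends of the path.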